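In `FC(F)/[N:5]=[CH:2]/[O:3][c:1]1ccccc1>>FC(F)[N:5]([CH:2]=[O:3])[c:1]1ccccc1`, a difluoromethyl group sits on N5 and an unsubstituted phenyl ring sits on O3, attached through its ring carbon C1. Between these two heteroatoms stands C2, which bears one hydrogen and no other substituent; it is joined to N5 by a double bond and to O3 by a single bond. The carbon of the difluoromethyl group, next to N5, carries two fluorine atoms and one hydrogen. The reactant is a neutral molecule with no formal charges, and the phenyl ring is its one ring. The chain C1, O3, C2, N5 links the ring to the nitrogen, and the reaction takes place within this single molecule, with no partner. The phenyl ring moves from oxygen to nitrogen: C1-N5 forms and C1-O3 breaks in the same step. O3-C2 rises to a double bond, and C2-N5 drops to a single bond. The product is a formamide: C2 now bears a carbonyl oxygen, and N5 now bears the phenyl ring as its third substituent.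

This reaction's class has a card (a summary in numbers, counted over reactions of one class), which rests on 54 reactions of our own computing; each is, as drawn, a Chapman rearrangement; they all start from an imidate with an aromatic ring on its oxygen and a carbon group on its nitrogen. The setting: electronic energy, ωB97M-V/def2-TZVP//B3LYP-D3(BJ)/def2-SVP, the gas phase; a barrier is measured from the minimum at the reactant end of the path. 44.4 kcal/mol is the card's median barrier, and 39.5 kcal/mol to 46.8 kcal/mol holds eight of ten of its barriers. On its own members, one left out at a time, the card's estimate errs by 2.8 kcal/mol on the mean and stays within two kcal/mol for 39% of them. For this reaction the estimate, the median of the other members, is 44.3 kcal/mol. This reaction's calculated barrier is 49.1 kcal/mol. Against the card's middle eight tenths this barrier lies over the span's upper end. The estimate stands 4.8 kcal/mol too low, which is larger than the 2.8 kcal/mol that the card errs by on the mean. At the saddle point, C1-N5: between 1.80 Å and 1.93 Å in eight of ten of the card's reactions, 1.89 Å by the card's estimate, 1.94 Å in the calculation; C1-O3: between 1.68 Å and 1.82 Å in eight of ten of the card's reactions, 1.77 Å by the card's estimate, 1.84 Å in the calculation.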